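Which bonds have to be made and broken in `F[C:7]([CH:5]=[CH2:4])=[CH2:3].O=C1C[C:6](=[CH2:2])C(=O)O1>>O=C1C[C@:6]2(C(=O)O1)[CH2:3][C:7](F)=[CH:5][CH2:4][CH2:2]2`? Look at the labels and you can read them off. Two bonds form, C4-C2 and C3-C6. C7-C3 drops to a single bond, C4-C5 drops to a single bond, and C2-C6 drops to a single bond. And C5-C7 rises to a double bond.

What do you get? Follow the atoms round: C6, C3, C7, C5, C4 and C2 make a six-membered ring in the product. C7 carries the fluorine and stands at one end of the double bond of that ring. C6 also stays in its five-membered ring with the two carbonyl groups, so the product has two rings that share that one atom.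

As drawn, from left to right, this step is a Diels-Alder reaction.

Where does the geometry come from? The saddle point and the minima on both sides were optimised at B3LYP-D3(BJ)/def2-SVP. At the saddle point the reacting atoms form a ring of six atoms, and the shape is exo. Every other level you meet today is a single point on those geometries. So what is open? How high is the barrier at each level? What does each change of level do to it? And what becomes of the reaction energy?

Before any number, one convention: unless something else is named, an energy here is an electronic energy at B3LYP-D3(BJ)/def2-SVP in the gas phase, and a barrier is counted from the separated molecules.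

Take the shifts, starting from the geometry's own level. What does the dispersion term do? At B3LYP-D3(BJ)/def2-SVP, in electronic energy, the D3(BJ) dispersion term lowers the barrier, counted from the separated molecules, by 10.1 kcal/mol. What does a change of basis set do? Going from B3LYP-D3(BJ)/def2-SVP to B3LYP-D3(BJ)/def2-TZVP//B3LYP-D3(BJ)/def2-SVP, in electronic energy in the gas phase, raises the barrier, counted from the separated molecules, by 3.7 kcal/mol. And a level with another functional and another basis set? Going from B3LYP-D3(BJ)/def2-SVP to M06-2X/6-31G(d)//B3LYP-D3(BJ)/def2-SVP, in electronic energy in the gas phase, raises the barrier, counted from the separated molecules, by 2.8 kcal/mol. And another functional on the same basis set? Going from B3LYP-D3(BJ)/def2-SVP to PBE0-D3(BJ)/def2-SVP//B3LYP-D3(BJ)/def2-SVP, in electronic energy in the gas phase, lowers the barrier, counted from the separated molecules, by 1.9 kcal/mol.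

Now the barriers themselves, in the same order of levels, with the geometry's own level at the front. With the saddle point and the minima on both sides kept as optimised at B3LYP-D3(BJ)/def2-SVP, the barrier in electronic energy above the separated molecules in the gas phase comes to 10.8 kcal/mol at B3LYP-D3(BJ)/def2-SVP, 20.9 kcal/mol at B3LYP/def2-SVP, 14.5 kcal/mol at B3LYP-D3(BJ)/def2-TZVP, 13.6 kcal/mol at M06-2X/6-31G(d) and 8.9 kcal/mol at PBE0-D3(BJ)/def2-SVP.

What about the reaction energies? Take them level by level, in that same order. You start from a reaction energy of -45.8 kcal/mol in electronic energy between the separate, relaxed molecules of the two sides at B3LYP-D3(BJ)/def2-SVP in the gas phase. Next in the order comes a reaction energy of -36.9 kcal/mol in electronic energy between the separate, relaxed molecules of the two sides at B3LYP/def2-SVP//B3LYP-D3(BJ)/def2-SVP in the gas phase. Then you have a reaction energy of -38.4 kcal/mol in electronic energy between the separate, relaxed molecules of the two sides at B3LYP-D3(BJ)/def2-TZVP//B3LYP-D3(BJ)/def2-SVP in the gas phase. After that stands a reaction energy of -51.3 kcal/mol in electronic energy between the separate, relaxed molecules of the two sides at M06-2X/6-31G(d)//B3LYP-D3(BJ)/def2-SVP in the gas phase. The series closes with a reaction energy of -56.1 kcal/mol in electronic energy between the separate, relaxed molecules of the two sides at PBE0-D3(BJ)/def2-SVP//B3LYP-D3(BJ)/def2-SVP in the gas phase. Outside that comparison, ωB97M-V/def2-TZVP, which benchmarks usually find more accurate, gives this step a barrier of 17.9 kcal/mol and a reaction energy of -47.2 kcal/mol on the same geometries.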